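The forecaster in this case could see the structures, the bonds that change, the level of theory and the medium; it could see no number of the calculation, neither an energy nor a distance nor a bond order. The step it faced is `FC(F)(F)/[C:1](=[CH:8]\COC[CH:9]=[CH2:7])[CH:5]=[CH2:3]>>FC(F)(F)[C:1]1=[CH:5][CH2:3][CH2:7][C@H:9]2COC[C@H:8]21`. As drawn, from left to right, this step is an intramolecular Diels-Alder reaction. Read from the drawing, C3, C5, C1 and C8 make up a conjugated chain of four carbons, with the trifluoromethyl group on C1. C8 also carries a tether of a methylene, an ether oxygen and a second methylene, and this tether ends at C9. C9 and the terminal carbon C7 make up the alkene. C8-C9 and C3-C7 are the new bonds. C1-C5 rises to a double bond, while C8-C1 drops to a single bond, as do C5-C3 and C9-C7. The drawn product holds a six-membered carbocycle fused to a five-membered cyclic ether. The transition state in question has a cis ring fusion.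

The forecaster reasoned that the trifluoromethyl group would pull electron density out of the diene and would do little to help a cycloaddition with a plain alkene. The barrier should then resemble that of an unactivated hydrocarbon pair of diene and alkene. The forecaster expected the tether to relieve it somewhat by holding the partners near each other. It also expected the bending of the short tether into the ring to raise the barrier a little. Bringing the diene into the shape needed for reaction should add to that. From these effects the forecaster concluded on one figure for the barrier. For the geometry, the forecaster argued that the tether would force C8 and C9 close early. It reasoned that C8-C9 should be the shorter forming bond and that the untethered pair C3 and C7 should stay further apart. The forecaster concluded that both bonds would be partly formed and that the diene would have lost only part of its conjugation. It reasoned that the transition state would therefore be central.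

The energies come next, and the level is ωB97M-V/def2-TZVP//B3LYP-D3(BJ)/def2-SVP in the gas phase, the energies are given in enthalpy and a barrier is counted from the reactant at its lowest located minimum, unless something else is named. The step as a whole comes to a reaction energy of -43.9 kcal/mol in enthalpy between the reactant and the product, each at its lowest located minimum at ωB97M-V/def2-TZVP//B3LYP-D3(BJ)/def2-SVP in the gas phase. The climb to the transition state comes out as a 22.8 kcal/mol barrier in enthalpy above the reactant at its lowest located minimum at ωB97M-V/def2-TZVP//B3LYP-D3(BJ)/def2-SVP in the gas phase. The blind forecast of 24.0 kcal/mol for the barrier in enthalpy above the reactant at its lowest located minimum at ωB97M-V/def2-TZVP//B3LYP-D3(BJ)/def2-SVP in the gas phase turned out 1.2 kcal/mol too high, which counts as a hit.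

The distances of the two new bonds are the next question. The optimised transition state has a C8-C9 distance of 2.31 Å at the transition state, against a C8-C9 distance of 1.54 Å at the product end of the path. The blind forecast of 2.18 Å for C8-C9 at the transition state turned out 0.13 Å too short, which counts as a hit. The other new bond has a C3-C7 distance of 2.24 Å, against a C3-C7 distance of 1.53 Å at the product end of the path. The blind forecast of 2.28 Å for C3-C7 at the transition state turned out 0.04 Å too long, which counts as a hit. Side by side, C3-C7 at the transition state, 2.24 Å, is shorter than C8-C9, 2.31 Å. The blind forecast that C8-C9 would be the shorter forming bond does not hold.

How far the bonds have changed is the remaining question, and the charges are IAO charges and the bond orders are of Wiberg's kind, in the IAO basis, at B3LYP-D3(BJ)/def2-SVP. The two new bonds stand at C8-C9 with a bond order of 0.30 at the transition state and C3-C7 with a bond order of 0.36. Along the diene chain the calculation has C1-C5 with a bond order of 1.33, C8-C1 with a bond order of 1.48 and C5-C3 with a bond order of 1.52. The alkene carbons stand at C9-C7 with a bond order of 1.55. C8-C9 has covered 31% of the way to its product bond order, and C3-C7 has covered 36% of the way to its product bond order. On average the two forming bonds stand at 33% of their change in bond order, with a synchronicity of 0.92 at the transition state. Along the path the bonds change in one stage. The blind forecast that the transition state would be central does not hold: this is an early transition state.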